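A: In `Fc1ccccc1[N+:5]([BH3-:6])=[CH2:9]>>Fc1ccccc1[N:5]([BH2:6])[CH3:9]` the bonds at stake are H6-C9, which forms, and B6-H6, which breaks. C9-N5 drops to a single bond in the same step.

B: What about the formal charges and the rest of the molecule?

A: N5 bears a formal plus charge and B6 a formal minus charge in the reactant, and the product as drawn has neither. The aromatic ring on N5 carries its fluorine next to the ring carbon bonded to N5, and that ring is drawn alike on both sides.

B: What kind of step is this, and what exactly is computed?

A: As drawn, from left to right, this step is a hydride shift from boron to carbon in the Lewis adduct of a borane and an imine. The step starts from the Lewis adduct of the borane and the imine, and the B-N bond stays; the saddle point and the path are computed here for that adduct alone, in the gas phase.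

B: H6 has to go from B6 to C9, and both of these atoms are bonded to N5. How high is the saddle point on that way, and how many numbers can be called its barrier?

A: Unless the sentence names something else, read every energy as electronic energy at ωB97M-V/def2-TZVP on geometries from B3LYP-D3(BJ)/def2-SVP in the gas phase and every barrier as measured from the reactant at its lowest located minimum. That saddle point has a barrier that comes to 26.2 kcal/mol above the reactant at its lowest located minimum, in electronic energy at ωB97M-V/def2-TZVP//B3LYP-D3(BJ)/def2-SVP in the gas phase.

B: Keep the saddle point and change the kind of energy. What comes with zero-point energy?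

A: The step then has a barrier that comes to 24.7 kcal/mol above the reactant at its lowest located minimum, in electronic energy with zero-point energy at ωB97M-V/def2-TZVP//B3LYP-D3(BJ)/def2-SVP in the gas phase.

B: And enthalpy?

A: Enthalpy brings a barrier that comes to 24.6 kcal/mol above the reactant at its lowest located minimum, in enthalpy at ωB97M-V/def2-TZVP//B3LYP-D3(BJ)/def2-SVP in the gas phase.

B: Free energy?

A: The harmonic treatment brings a barrier that comes to 24.9 kcal/mol above the reactant at its lowest located minimum, in free energy (harmonic, 1 atm) at ωB97M-V/def2-TZVP//B3LYP-D3(BJ)/def2-SVP in the gas phase.

B: And with another treatment of the low modes?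

A: That treatment gives a barrier that comes to 24.8 kcal/mol above the reactant at its lowest located minimum, in free energy (low modes after Grimme, 1 atm) at ωB97M-V/def2-TZVP//B3LYP-D3(BJ)/def2-SVP in the gas phase.

B: What is the standard state of a free energy for a dissolved species?

A: It is a fixed concentration of each species, taken as the reference in place of a fixed gas pressure. For the harmonic treatment, that state gives a barrier that comes to 24.9 kcal/mol above the reactant at its lowest located minimum, in free energy (harmonic, 1 M) at ωB97M-V/def2-TZVP//B3LYP-D3(BJ)/def2-SVP in the gas phase. For the other treatment of the low modes, it gives a barrier that comes to 24.8 kcal/mol above the reactant at its lowest located minimum, in free energy (low modes after Grimme, 1 M) at ωB97M-V/def2-TZVP//B3LYP-D3(BJ)/def2-SVP in the gas phase.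

B: Now hold the geometries and change the level. What comes out?

A: On the geometries optimised at B3LYP-D3(BJ)/def2-SVP, the saddle point's and those of the minima on both sides, the barrier in electronic energy above the reactant at its lowest located minimum in the gas phase comes to 26.3 kcal/mol at B3LYP-D3(BJ)/def2-SVP, 24.5 kcal/mol at PBE0-D3(BJ)/def2-TZVP, 26.2 kcal/mol at ωB97X-D/def2-SVP and 26.2 kcal/mol at ωB97M-V/def2-TZVP.

B: And each one against the level of the geometries?

A: With B3LYP-D3(BJ)/def2-SVP as the reference, PBE0-D3(BJ)/def2-TZVP//B3LYP-D3(BJ)/def2-SVP gives a barrier, counted from the reactant at its lowest located minimum, that is 1.8 kcal/mol lower, in electronic energy in the gas phase. With B3LYP-D3(BJ)/def2-SVP as the reference, ωB97X-D/def2-SVP//B3LYP-D3(BJ)/def2-SVP moves the barrier, counted from the reactant at its lowest located minimum, by no more than 0.1 kcal/mol, in electronic energy in the gas phase: the two values count as about the same.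

B: Last, the medium. What does a continuum do to the barrier?

A: The barrier, counted from the reactant at its lowest located minimum, rises by 3.1 kcal/mol on the way from the gas phase into a conductor-like polarizable continuum model of acetonitrile, at B3LYP-D3(BJ)/def2-SVP, in electronic energy, and the barrier, counted from the reactant at its lowest located minimum, rises by 3.4 kcal/mol on the way from the gas phase into the SMD (solvation model based on density) continuum model of acetonitrile, at B3LYP-D3(BJ)/def2-SVP, in electronic energy.

B: And the other solvent?

A: The barrier, counted from the reactant at its lowest located minimum, rises by 1.6 kcal/mol on the way from the gas phase into a conductor-like polarizable continuum model of toluene, at B3LYP-D3(BJ)/def2-SVP, in electronic energy, and the barrier, counted from the reactant at its lowest located minimum, rises by 1.7 kcal/mol on the way from the gas phase into the SMD (solvation model based on density) continuum model of toluene, at B3LYP-D3(BJ)/def2-SVP, in electronic energy.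

B: Where does the step lead?

A: The step has a reaction energy of -32.8 kcal/mol between the minima at the two ends of the path, in electronic energy at B3LYP-D3(BJ)/def2-SVP in the gas phase. The step shows a reaction energy of -33.3 kcal/mol between the minima at the two ends of the path, in electronic energy at ωB97M-V/def2-TZVP//B3LYP-D3(BJ)/def2-SVP in the gas phase.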